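I start with the ring of six reacting atoms at the saddle point of `C/[N:3]=[CH:5]\C.O[CH2:9][CH3:7]>>O[CH:9]=[CH2:7].C[NH:3][CH2:5]C`. I walk round it: C9, H9, C5, N3, H7, C7, and back to C9. Now the bonds, one at a time. H9-C5 forms. H7-N3 forms. C9-H9 breaks. C7-H7 breaks. C9-C7 rises to a double bond. C5-N3 drops to a single bond. I commit to that list. Read from the drawn molecules, `[CH3:7][CH2:9]O` hands two hydrogens to `C/[CH:5]=[N:3]\C`: H9 passes from C9 to C5, and H7 passes from C7 to N3. What remains is `C=CO` and `CCNC`.

The saddle point and the minima on both sides were optimised at B3LYP-D3(BJ)/def2-SVP in gas phase. Every other level I take is a single point on those geometries. So I have questions. How high is the barrier at the geometry's own level? What does the dispersion term do to it? What does each other level give, and how far does it stand from the geometry's own level?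

I fix the convention now: energies are given in electronic energy at B3LYP-D3(BJ)/def2-SVP in the gas phase, unless something else is named, and a barrier is counted from the separated molecules. The calculation gives a 42.2 kcal/mol barrier in electronic energy above the separated molecules at B3LYP-D3(BJ)/def2-SVP in the gas phase. For the two sides of the step, I write down a 2.3 kcal/mol reaction energy in electronic energy between the separate, relaxed molecules of the two sides at B3LYP-D3(BJ)/def2-SVP in the gas phase.

Next I go down my list. The step now stands at a 48.1 kcal/mol barrier in electronic energy above the separated molecules at B3LYP/def2-SVP//B3LYP-D3(BJ)/def2-SVP in the gas phase. Beside it I note a 2.3 kcal/mol reaction energy in electronic energy between the separate, relaxed molecules of the two sides at B3LYP/def2-SVP//B3LYP-D3(BJ)/def2-SVP in the gas phase. That settles my second question: at B3LYP-D3(BJ)/def2-SVP, in electronic energy, the D3(BJ) dispersion term lowers the barrier, counted from the separated molecules, by 5.9 kcal/mol.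

Now the next entry on my list. On the same structures, this single point yields a 50.5 kcal/mol barrier in electronic energy above the separated molecules at M06-2X/def2-TZVP//B3LYP-D3(BJ)/def2-SVP in the gas phase. For the two sides I note a 2.2 kcal/mol reaction energy in electronic energy between the separate, relaxed molecules of the two sides at M06-2X/def2-TZVP//B3LYP-D3(BJ)/def2-SVP in the gas phase. I write the shift down as well: going from B3LYP-D3(BJ)/def2-SVP to M06-2X/def2-TZVP//B3LYP-D3(BJ)/def2-SVP, in electronic energy in the gas phase, raises the barrier, counted from the separated molecules, by 8.3 kcal/mol.

One entry remains. This single point brings a 51.5 kcal/mol barrier in electronic energy above the separated molecules at ωB97M-V/def2-TZVP//B3LYP-D3(BJ)/def2-SVP in the gas phase. For the two sides I note a 2.4 kcal/mol reaction energy in electronic energy between the separate, relaxed molecules of the two sides at ωB97M-V/def2-TZVP//B3LYP-D3(BJ)/def2-SVP in the gas phase. I close my list with its shift: going from B3LYP-D3(BJ)/def2-SVP to ωB97M-V/def2-TZVP//B3LYP-D3(BJ)/def2-SVP, in electronic energy in the gas phase, raises the barrier, counted from the separated molecules, by 9.3 kcal/mol.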